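Consider first the two partners as drawn. In `FC(F)[CH2:6][OH:7]` the carbon C6 carries the hydroxyl oxygen O7, with H7 on that oxygen, and the hydrogen H6; its remaining neighbours are another hydrogen and the carbon of the difluoromethyl group. In `COC(=O)C[N:1]=[C:8](C)C` a double bond joins N1 to C8. C8 bears two methyl groups, and N1 is linked through a methylene carbon to the methyl ester group.

The full change is drawn as `FC(F)[CH2:6][OH:7].COC(=O)C[N:1]=[C:8](C)C>>FC(F)[CH:6]=[O:7].COC(=O)C[NH:1][CH:8](C)C`. The step drawn here, read from left to right, is an uncatalysed transfer of two hydrogens from an alcohol to an imine. Two bonds form and two break: H6-C8 forms and H6-C6 breaks, H7-N1 forms and O7-H7 breaks. C6-O7 rises to a double bond, and C8-N1 drops to a single bond. The drawing leaves open how these changes are spaced along the path and how high the path climbs.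

The forecaster reasoned that the hydroxyl proton H7 would be the more mobile of the two hydrogens. It argued that the difluoromethyl group would make the hydroxyl more acidic, so H7 should be moving toward N1 before H6 had moved much. The forecaster thought that this early proton transfer would build iminium character at C8 and alkoxide character at O7. It concluded that H7-N1 would change before H6-C6. The forecaster argued that the difluoromethyl group should make H6 a poorer hydride. It expected the two methyl groups on C8 to make that carbon less electrophilic, and it expected the ester group to weaken the basicity of N1. All of these should push the barrier up. The forecaster expected a transition state near the middle of the path, and it pictured the whole change as a single stage.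

In what follows, unless something else is named, barriers are counted from the complex of the two partners and given in electronic energy, in the gas phase, at B3LYP-D3(BJ)/def2-SVP. Throughout, the charges are IAO charges and the bond orders are of Wiberg's kind, in the IAO basis. With H7 and H6 in view, the point at 1% of the stretch of the path in which the bonds change has an electronic energy at B3LYP-D3(BJ)/def2-SVP in the gas phase of 10.6 kcal/mol above the complex of the two partners, with 1.96 Å for H6-C8 (bond order 0.04), 1.61 Å for H7-N1 (0.17), 1.10 Å for H6-C6 (0.90), 1.00 Å for O7-H7 (0.70).

Where does the transition state lie? The transition state lies at 39% of the stretch of the path in which the bonds change. The saddle point carries a barrier of 37.4 kcal/mol above the complex of the two partners, in electronic energy at ωB97M-V/def2-TZVP//B3LYP-D3(BJ)/def2-SVP in the gas phase. The climb along the path itself comes out as a barrier of 29.5 kcal/mol above the complex of the two partners, in electronic energy at B3LYP-D3(BJ)/def2-SVP in the gas phase. The blind forecast of 36.0 kcal/mol for the barrier in electronic energy above the complex of the two partners at B3LYP-D3(BJ)/def2-SVP in the gas phase lies 6.5 kcal/mol over the calculated value.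

Do the bonds change together or one after the other? H7-N1 is half changed at 27% of the stretch of the path in which the bonds change, and O7-H7 is half changed at 27% of that stretch. H6-C6 is half changed at 47% of that stretch, and H6-C8 is half changed at 48% of that stretch. The blind forecast that H7-N1 would change before H6-C6 along the path holds: along the path H6-C6 lags behind H7-N1.

Now the balance of the four bonds at the saddle point. The blind forecast that the transition state would be central holds: at the transition state the four forming and breaking bonds stand, on average, at 54% of their change in bond order; under 40% counts as early and over 60% as late, so it is central; the per cent of the stretch measures something else, the place on the way. On the shape of the profile, the blind forecast that the path would run in one stage holds: the path runs in one stage.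

Turning to H6-C8 and H6-C6, the point at 98% of the stretch of the path in which the bonds change has an electronic energy at B3LYP-D3(BJ)/def2-SVP in the gas phase of 13.5 kcal/mol above the complex of the two partners, with 1.12 Å for H6-C8 (bond order 0.83), 1.02 Å for H7-N1 (0.89), 1.83 Å for H6-C6 (0.08), 2.13 Å for O7-H7 (0.02). At 98% of that stretch the path is not yet at its end: the energy there lies 4.9 kcal/mol above the minimum at the product end of the path. The calculation gives an 8.6 kcal/mol reaction energy between the minima at the two ends of the path, in electronic energy at B3LYP-D3(BJ)/def2-SVP in the gas phase.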